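In `CC[C:3](=[O:9])/[C:6](Br)=[C:8](/C)[O:7][Si:1](C)(C)C>>CC/[C:3]([O:9][Si:1](C)(C)C)=[C:6](\Br)[C:8](C)=[O:7]`, one bond has to be made, O9-Si1, and one has to be broken, O7-Si1. As drawn, from left to right, this step is a 1,5-shift of a silyl group between the two oxygens of a silyl enol ether of a 1,3-dicarbonyl compound. The reactant `CC[C:3](=[O:9])/[C:6](Br)=[C:8](/C)[O:7][Si:1](C)(C)C` holds two oxygen atoms of different kinds. O9 is the carbonyl oxygen of a ketone: it is doubly bonded to C3 and bears nothing else. O7 is the enol ether oxygen, singly bonded to C8 on one side and to Si1 on the other. The silicon atom Si1 bears three methyl groups, and these stay on it in both structures, so the group that changes its oxygen is a trimethylsilyl group. Between the two oxygens lies a chain of three carbon atoms, C3, C6 and C8. C3 bears an ethyl group besides O9 and C6. C6 bears a bromine atom and is joined to C8 by a drawn double bond. C8 bears a methyl group besides O7 and C6. Four further bonds change their order along the chain from O9 to O7. C3-C6 rises to a double bond, and C8-O7 rises to a double bond. O9-C3 drops to a single bond, and C6-C8 drops to a single bond. No carbon-carbon bond forms or breaks, the carbon skeleton is the same on both sides, and neither structure carries a formal charge. In the product `CC/[C:3]([O:9][Si:1](C)(C)C)=[C:6](\Br)[C:8](C)=[O:7]`, the silyl enol ether and the ketone have exchanged places: O9 now bears the silyl group, and O7 is the carbonyl oxygen on C8. Gas phase, electronic energies, barriers from the reactant at its lowest located minimum; the geometries come from B3LYP-D3(BJ)/def2-SVP. At B3LYP/def2-SVP this step's barrier is 9.6 kcal/mol, at B3LYP-D3(BJ)/def2-SVP 9.3 kcal/mol: a move by -0.3 kcal/mol. The 49 steps of its class computed alike show -0.3 kcal/mol in the median for that change, eight of ten between -0.8 kcal/mol and +0.5 kcal/mol: this step lies inside that span. A small median move, -0.3 kcal/mol: on a next step of this class computed alike allow for 0.8 kcal/mol around the barrier at B3LYP/def2-SVP with the median added: so near the sum came to the barrier at B3LYP-D3(BJ)/def2-SVP in eight of ten or more of these steps. For this step too the sum came within the allowance: 9.3 kcal/mol, 0.0 kcal/mol from its barrier at B3LYP-D3(BJ)/def2-SVP.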